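`C[O:2][C:8](=[O:7])[CH:1]=[C:9](N)N`

Both reactions start from a methyl ester whose carbonyl carbon C8 is bonded to C1, and C1 is doubly bonded to C9, a carbon that bears two amino groups. In `C[O:2][C:8](=[O:7])[CH:1]=[C:9](N)N>>C[O:2][C:9](N)(N)[CH:1]=[C:8]=[O:7]` the methoxy oxygen O2 leaves C8 and ends on C9. C8-O2 breaks and C9-O2 forms. The reacting atoms O2, C8, C1 and C9 make a ring of four atoms at the transition state, and the product `C[O:2][C:9](N)(N)[CH:1]=[C:8]=[O:7]` carries a ketene unit built from C1, C8 and O7.

What is changed is the group on C1. The hydrogen member `C[O:2][C:8](=[O:7])[CH:1]=[C:9](N)N` has a hydrogen there, the methyl member `C[O:2][C:8](=[O:7])[C:1](C)=[C:9](N)N` a methyl group. C1 itself gains and gives up no atom. It is the ring atom between C8 and C9, next to both carbons between which the oxygen moves.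

What does this one group do to the barrier? For the energies, unless something else is named, an energy here is an electronic energy at ωB97M-V/def2-TZVP on geometries from B3LYP-D3(BJ)/def2-SVP in the gas phase, and a barrier is counted from the minimum at the reactant end of the path. The calculation gives a plain result: the barrier in electronic energy above the minimum at the reactant end of the path at ωB97M-V/def2-TZVP//B3LYP-D3(BJ)/def2-SVP in the gas phase of the methyl member and that of the hydrogen member lie 0.8 kcal/mol apart, which counts as about the same.

Where does the step end for each member? According to the calculation, the reaction energy in electronic energy between the minima at the two ends of the path at ωB97M-V/def2-TZVP//B3LYP-D3(BJ)/def2-SVP in the gas phase for the hydrogen member, 34.9 kcal/mol, and that for the methyl member, 34.0 kcal/mol, are about the same.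

Now the transition states. C8 is bonded directly to C1, and the bond that C8 gives up is the one to ask about at once. How long is C8-O2 in each member? In the computed geometries, C8-O2 at the transition state of the hydrogen member, 1.90 Å, is longer than that bond at the transition state of the methyl member, 1.86 Å.

How does the new bond to C9 compare with the old bond to C8 within one structure? For the hydrogen member the calculation gives that C9-O2 at the transition state of the hydrogen member, 1.79 Å, is shorter than C8-O2, 1.90 Å. For the methyl member it gives that C9-O2 at the transition state of the methyl member, 1.79 Å, is shorter than C8-O2, 1.86 Å.

What charge sits on the carbon that O2 is leaving? On the meaning of the words, bond orders are Wiberg bond orders in the IAO basis and charges are IAO charges, at B3LYP-D3(BJ)/def2-SVP. The calculation puts 0.43 e on C8 at the transition state of the hydrogen member. It puts 0.41 e on C8 at the transition state of the methyl member.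

What of the other end of the migration, at C9 and O2? There the calculation finds that the two members are about the same in the C9-O2 distance, the charge on C9 and the charge on O2, all at the transition state.

Where along the path does each saddle point lie? By the calculation, the transition state of the hydrogen member is late. By the same analysis, the transition state of the methyl member is central.

How do the barriers look at the level of the geometries themselves? The calculation gives a 49.6 kcal/mol barrier in electronic energy above the minimum at the reactant end of the path at B3LYP-D3(BJ)/def2-SVP in the gas phase for the hydrogen member. It gives a 48.5 kcal/mol barrier in electronic energy above the minimum at the reactant end of the path at B3LYP-D3(BJ)/def2-SVP in the gas phase for the methyl member.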